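`N#C/[CH:5]=[CH:1]/[CH:2]=[CH2:9].C/[CH:3]=[CH:8]/C#N>>C[C@@H:3]1[C@H:5](C#N)[CH:1]=[CH:2][CH2:9][C@H:8]1C#N`

`N#C/[CH:5]=[CH:1]/[CH:2]=[CH2:9].C/[CH:3]=[CH:8]/[N+](=O)[O-]>>C[C@H:3]1[C@@H:5](C#N)[CH:1]=[CH:2][CH2:9][C@@H:8]1[N+](=O)[O-]`

As drawn, from left to right, either reaction is a Diels-Alder reaction.

What stays the same in both reactions is the diene `[CH2:9]=[CH:2]/[CH:1]=[CH:5]/C#N`, a chain of four carbons, C9, C2, C1 and C5, with the double bonds C9-C2 and C1-C5, the single bond C2-C1 between them and a cyano group on C5. The partner keeps one frame as well: two carbons, C3 and C8, joined by a double bond, with a methyl group on C3. In the cyano member this partner is `C/[CH:3]=[CH:8]/C#N`, and in the nitro member it is `C/[CH:3]=[CH:8]/[N+](=O)[O-]`. The one group that is changed is the group on C8, cyano in the cyano member and nitro in the nitro member, and C8 is itself an atom that gains a new bond. Two bonds form in each reaction: C9-C8 and C5-C3. No bond breaks outright. C9-C2, C1-C5 and C8-C3 each drop to a single bond, and C2-C1 rises to a double bond. Each product is a ring of six carbons, C3, C5, C1, C2, C9 and C8, with a methyl group on C3, a cyano group on C5 and the changed group on C8. C3, C5 and C8 are drawn as stereocentres.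

Gaps of 1.0 kcal/mol or less are left uncalled; each structure is the one optimised in the gas phase, with the solvent model added by a single-point calculation; the two barriers have the same kind of zero: the separated molecules; the numbers compared are electronic energies at B3LYP-D3(BJ)/def2-SVP.

The cyano member's barrier stands at 15.5 kcal/mol and the nitro member's at 11.5 kcal/mol in the gas phase; the gap is 4.0 kcal/mol, and the lower barrier is the nitro member's.

In a conductor-like polarizable continuum model of acetonitrile one finds a barrier of 16.4 kcal/mol for the cyano member and of 13.2 kcal/mol for the nitro member; the nitro member's is the lower by 3.2 kcal/mol.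

The change from the gas phase to the conductor-like model of acetonitrile moves the cyano member's barrier by +0.9 kcal/mol and the nitro member's by +1.7 kcal/mol; with its sign, as the nitro member's barrier less the cyano member's, the gap reads -4.0 kcal/mol and then -3.2 kcal/mol: a move of 0.8 kcal/mol.

Among 3,860 counted pairs that 4,097 reactions of the class form, the median size of a barrier's move is 0.8 kcal/mol, that of a gap's move 0.4 kcal/mol; 1.0 kcal/mol or less is the move of eight gaps in ten; of the 2,234 pairs whose gap is called in the gas phase, the order in the conductor-like model of acetonitrile is the same in 1,898, the reverse in 3 and too close to call in 333; this pair is one of those counted.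

With a further pair of the class in view, the gap in the conductor-like model of acetonitrile is estimated as the gap in the gas phase, plus or minus 1.0 kcal/mol in eight cases of ten; a single barrier is another matter: its median move, 0.8 kcal/mol, is at least twice the gap's, 0.4 kcal/mol; how true the continuum model is lies outside these numbers.

Here the gap moves by 0.8 kcal/mol, which is within the allowance of 1.0 kcal/mol; the nitro member has the lower barrier in the gas phase and in the conductor-like model of acetonitrile alike: the order holds.

How often such an estimate holds was counted on some computed cases of the class; for further cases it may hold less often.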